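A benzene ring fused to a saturated nitrogen ring forms the tetrahydroisoquinoline core of `O=C(N1CCc2cc(c(OC)cc2[C@H]1c1ccc(cc1)F)OC)[C:4]([N:5]1[CH2:2]COC[CH2:3]1)=[O:1]`, case A. The benzene ring bears a pair of methoxy groups, and the ring carbon between the benzene ring and the ring nitrogen holds a fluorophenyl group. That ring nitrogen is acylated by a chain of adjacent carbonyl groups, and the carbonyl carbon C4 of the chain, double-bonded to O1, is joined to N5 of a morpholine ring. A thiazole ring lies at the centre of `n1c2c(C[CH2:9][N:11]([CH2:7]2)[C:10](=[O:6])[c:8]2c(nc(s2)-c2cccc3c2cccc3)C)[nH]c1`, case B, with a methyl group and a naphthalene ring system as substituents. Its ring carbon C8, bonded to sulfur, holds the carbonyl carbon C10, which is double-bonded to O6 and joined to N11 of a saturated ring fused to an imidazole ring. The step, each time, is a rotation around the bond from carbon to nitrogen of a tertiary amide. In each drawing the axis runs from a carbonyl carbon to a ring nitrogen that carries a pair of methylene carbons. The surroundings differ: C4 has a further carbonyl carbon as neighbour, and C10 has a thiazole carbon. C2 and C3 each lead through a methylene group to the morpholine oxygen, whereas C7 is bonded directly to an imidazole carbon and C9 reaches the imidazole ring through a methylene group. The energies and structures were taken from OrbMol v2 (a neural network potential). In the starting form C2 of case A stands on the side of O1, and in the final form C3 does. C4-N5 of case A is 1.35 Å in the starting form, 1.43 Å at the top of the barrier and 1.35 Å in the final form. One transition state was computed for each molecule, and others may exist. C9 and C7 of case B trade places: C9 is on the side of O6 in the starting form, C7 in the final form. C10-N11 of case B goes from 1.37 Å in the starting form to 1.43 Å at the top of the barrier and to 1.36 Å in the final form. C8-C10 of case B turns as well on the way. Numbers mean gas-phase electronic energy, measured from the starting minimum. The rotations pass over a 20.0 kcal/mol barrier for case A and a saddle point 14.7 kcal/mol above the start for case B. Each barrier comes from one starting conformer only. The second minimum of case A sits 1.2 kcal/mol above the first. OrbMol v2 approximates ωB97M-V/def2-TZVPD. The end of case B lies 2.0 kcal/mol above the start. From case B to case A the barrier goes up by 5.3 kcal/mol. Away from the axis, case A holds the fused benzene ring and the fluorophenyl group, and case B holds the naphthalene ring system and the fused imidazole ring. These molecules differ in more than the groups next to the axis.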